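What does this step's barrier come to in two kinds of calculation, and what should I allow for on a next step of its kind?

Start from the drawing: `[N-:3]=[N+:6]=[O:2].CCCC[C:7]#[CH:9]>>CCCC[c:7]1[o:2][n:6][n:3][cH:9]1`. The alkyne `[CH:9]#[C:7]CCCC` has a butyl chain on C7, and the terminal carbon C9 bears one hydrogen. In `[N-:3]=[N+:6]=[O:2]`, O2 and N3 are the two end atoms, both bonded to the central N6, which bears the formal positive charge; N3 bears the formal negative charge. The step drawn here, read from left to right, is a 1,3-dipolar cycloaddition of nitrous oxide to an alkyne. Two bonds form, O2-C7 and N3-C9. C7-C9 drops to a double bond, and O2-N6 drops to a single bond. The product `CCCC[c:7]1[cH:9][n:3][n:6][o:2]1` has a new five-membered ring: C7 now bears O2 and the butyl chain, C9 bears N3 and its hydrogen, and neither N6 nor N3 carries a formal charge.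

Electronic energies in the gas phase, barriers from the separated molecules; both levels on geometries from B3LYP-D3(BJ)/def2-SVP. This step's barrier reads 22.7 kcal/mol at B3LYP-D3(BJ)/def2-SVP and 28.1 kcal/mol at ωB97M-V/def2-TZVP, a move by +5.4 kcal/mol. Computed alike, 119 steps of its class show a median move of +5.5 kcal/mol; eight of ten are found in the span from +5.1 kcal/mol to +5.8 kcal/mol: this step lies inside that span. On a next step computed alike the B3LYP-D3(BJ)/def2-SVP barrier and the class's median together estimate the barrier that ωB97M-V/def2-TZVP would give, allowance 0.4 kcal/mol: eight of ten or more of the steps counted came within the allowance. This step's own barriers, 22.7 kcal/mol at B3LYP-D3(BJ)/def2-SVP and 28.1 kcal/mol at ωB97M-V/def2-TZVP, differ by 5.4 kcal/mol; after the median is added the sum, 28.2 kcal/mol, stands 0.1 kcal/mol away, within the allowance. This step is itself among the 119 steps counted.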